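Notes to self on the bromo nitrile oxide step. Start with `Br[C:4]#[N+:8][O-:6]`: bromine sits directly on C4, the linear unit runs C4, N8, O6, and N8 carries the formal plus while O6 carries the formal minus. Then `O=C(c1ccco1)[CH:1]=[CH2:2]`: the vinyl group has C2 as its methylene end and C1 as its inner carbon. C1 bears a ketone carbonyl, and the other side of that carbonyl is a furan ring, attached through the ring carbon next to the ring oxygen.

Now read across to `O=C(c1ccco1)[C@H:1]1[C:4](Br)=[N:8][O:6][CH2:2]1`. C4 is joined to C1 and O6 is joined to C2, so the atoms C1, C4, N8, O6 and C2 close a five-membered ring. Each end of the three-atom unit has picked up one end of the vinyl group. Two bonds form in the same step: C4-C1 and O6-C2. C1-C2 drops to a single bond. C4-N8 goes from the triple bond as drawn to a double bond. O6-N8 is drawn single on both sides, and the formal charges on N8 and O6 are gone in the product.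

The orientation can be read straight off the drawing: the ring carbon holding bromine stands next to the ring carbon holding the ketone, and the ring oxygen is attached to the methylene end. C1 keeps its hydrogen and its ketone and is drawn as a stereocentre in the product. The furan ring and the carbonyl look the same on both sides of the arrow, and none of the bonds that change belongs to them. At the saddle point the reacting atoms form a ring of five atoms, and the ketone carbonyl there is s-cis to the reacting C1-C2 double bond.

No structure was relaxed in a solvent: each number there rests on single points at the gas-phase geometries and is set against the gas phase; energies are electronic, at B3LYP-D3(BJ)/def2-SVP, the barrier counted from the complex of the two partners; 0.5 kcal/mol or less counts as about the same. The calculation finds a barrier of 9.3 kcal/mol in the gas phase. For acetonitrile, the conductor-like model raises the barrier by 1.1 kcal/mol; SMD raises it by 0.6 kcal/mol. For toluene, the conductor-like model raises the barrier by 0.6 kcal/mol; SMD raises it by 0.4 kcal/mol: the second counts as about the same as in the gas phase. Acetonitrile and toluene leave the barrier about where the other does, 0.5 kcal/mol apart, both in the conductor-like model. The bromine stays bonded to C4 on both sides of the arrow. The charges are IAO charges. The labelled atoms are C4, N8 and O6 of the nitrile oxide unit and C1 and C2 of the vinyl group, and at them C4-C1 and O6-C2 form, C1-C2 drops to a single bond and C4-N8 drops to a double bond. At the transition state the labelled atoms bear 0.25 e less charge, signs aside, than at the reactant end of the path. Take 100 steps computed alike whose labelled atoms bear over 0.10 e less charge, signs aside, at the transition state: acetonitrile in the conductor-like model lowers the barrier in 31 of them, leaves it about the same in 36 and raises it in 33; this step is among the 33 with the higher barrier; in SMD acetonitrile raises this step's barrier.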